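`C=[C:3]=[C:2]([OH:6])[CH2:9]O>>[H]/[O+:6]=[C-:2]\[C:3](=C)[CH2:9]O`

The reactant is drawn as an allene whose substituted end carries a hydroxyl group and a hydroxymethyl group. In the product the hydroxymethyl group sits on the former central carbon of the allene, and the carbon that bears the hydroxyl oxygen is left with two neighbours. One bond forms, C9-C3, and one bond breaks, C9-C2.

Bond by bond, the Wiberg order (IAO basis, at B3LYP-D3(BJ)/def2-SVP) at the reactant end of the path, then at the transition state, then at the product end: C9-C3 0.01, 0.45, 0.98; C9-C2 0.97, 0.46, 0.01; C2-O6 1.04, 1.14, 1.47; C2-C3 1.79, 1.53, 1.13.

A synchronicity of 1 would mean that the bonds that form or break (C9-C3 and C9-C2) have all gone through the same share of their change in bond order at the transition state; it is 0.93, and the bonds that only change their order are not counted in it.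

The transition state has a single imaginary frequency of 602i cm-1; the stretching of the two forming and breaking bonds in that mode is shared about evenly: C9-C3 52%, C9-C2 48%.

The IAO charges on the labelled atoms, at B3LYP-D3(BJ)/def2-SVP, in e, again at the reactant end of the path, the transition state and the product end: O6 -0.47, -0.44, -0.31; C2 0.16, -0.03, 0.01; C9 -0.03, 0.02, -0.02; C3 -0.11, 0.02, -0.04.

C2 is the allene carbon that holds the hydroxyl oxygen O6 and, in the reactant, the methylene carbon of the hydroxymethyl group. In the calculation, on the way to the transition state C2 has become more negative by 0.19 e: the largest such shift among the labelled atoms.

C3 is the central carbon of the allene, joined by double bonds to C2 and to the terminal methylene group, and it is the atom at which the migrating carbon C9 arrives. For this atom the computed charges show that among the labelled atoms C3 has become more positive by 0.13 e on the way to the transition state, more than any other.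

Added up over the changing bonds that end at one atom, the Wiberg orders at the reactant end of the path, at the transition state and at the product end come to: C2 (C9-C2, C2-O6 and C2-C3): 3.80, 3.13, 2.61, at the transition state neither lowest nor highest by as much as 0.10; C3 (C9-C3 and C2-C3): 1.80, 1.98, 2.11, at the transition state neither lowest nor highest by as much as 0.10.

The hydroxymethyl carbon C9 passes from C2 to C3 through a ring of these three atoms, with O6 outside that ring, and for this passage the calculation gives a 64.2 kcal/mol barrier in electronic energy above the minimum at the reactant end of the path at ωB97M-V/def2-TZVP//B3LYP-D3(BJ)/def2-SVP in the gas phase.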